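What could the forecaster see? The structures, the bonds that change, the method and the medium. What not? Any number of the calculation. I put myself in the same seat and read the drawing.

The reaction is `CN(C)C[CH:8](C)[CH2:2][OH:3]>>[H]/[O+:3]=[C-:2]\[H].CN(C)C[CH2:8]C`. The reactant is `C[CH:8]([CH2:2][OH:3])CN(C)C`. In it C2 carries H2 and the hydroxyl oxygen O3, and C2 is bonded to C8. C8 carries a methyl group and the methylene group that bears the dimethylamino group. Two products stand on the other side, `[H]/[C-:2]=[O+:3]\[H]` and `C[CH2:8]CN(C)C`. I list the changes. C8-H2 forms. C2-H2 breaks. C8-C2 breaks. C2, H2 and C8 make a ring of three atoms at the saddle point. In the small product C2 keeps one hydrogen and O3. In the amine product C8 bears the former H2.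

Now the forecaster's reasoning. The forecaster pictured the small product as a hydroxy-substituted carbene. It reasoned that the reverse reaction is the insertion of that carbene into a carbon-hydrogen bond, and that this insertion should release a great deal of energy. The forecaster concluded that the forward step would have to pay that whole gap plus whatever barrier the insertion has of its own. The forecaster thought that O3 would help the divalent carbon a little. The forecaster judged that the groups on C8 would matter hardly at all, since it expected little charge to build there. From the high barrier the forecaster expected a late transition state. It expected C2-H2 to be stretched beyond its normal length, and it expected C8-C2 to be largely gone.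

Now the calculation. I take the geometry at the three-membered ring. The calculation gives 1.26 Å for C8-H2 and 1.30 Å for C2-H2 and 1.94 Å for C8-C2 at the transition state. On the two bonds to H2: C2-H2 at the transition state, 1.30 Å, is longer than C8-H2, 1.26 Å.

Next I ask how far each bond has come. I need a convention: bond orders are Wiberg bond orders in the IAO basis and charges are IAO charges, at B3LYP-D3(BJ)/def2-SVP on the data set's geometries. The calculation gives C8-H2 with a bond order of 0.43 at the transition state, C2-H2 with a bond order of 0.47 and C8-C2 with a bond order of 0.47. For the carbon-oxygen bond it gives C2-O3 with a bond order of 1.10. On the two breaking bonds: C8-C2 and C2-H2 are about equally far along at the transition state. In shares of change, C8-H2 has made 46% of its change in bond order at the transition state, and C8-C2 has made 53% of its change in bond order. Over the whole set, on average the three forming and breaking bonds stand at 49% of their change in bond order. The charges come next: the calculation puts -0.29 e on C2, 0.21 e on H2 and -0.09 e on C8.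

Now the energies. A convention again: unless something else is named, an energy here is an electronic energy at B3LYP-D3/TZVP in the gas phase, and a barrier is counted from the reactant as the data set optimised it on its own. The saddle point and the energies, at B3LYP-D3/TZVP, come from the RGD1 data set, which assigned the saddle point to this reaction with a trained classifier and reports no path followed from it at a DFT level; ours, on the data set's geometries, are the bond orders and charges, at B3LYP-D3(BJ)/def2-SVP. How high is the climb? The calculation gives a barrier of 105.2 kcal/mol in electronic energy at B3LYP-D3/TZVP in the gas phase (above the reactant as the data set optimised it on its own). What lies between the two sides? The calculation gives a reaction energy of 69.6 kcal/mol in electronic energy at B3LYP-D3/TZVP in the gas phase (between the molecules of the two sides, each as the data set optimised it on its own). And the way back? The calculation gives a 35.6 kcal/mol reverse barrier in electronic energy at B3LYP-D3/TZVP in the gas phase (above the separate products, each as the data set optimised it on its own).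

I go through the verdicts one at a time. On the barrier: the blind forecast of 88.0 kcal/mol for the barrier in electronic energy at B3LYP-D3/TZVP in the gas phase (above the reactant as the data set optimised it on its own) came out 17.2 kcal/mol too low. On the position of the saddle point: the blind forecast that the transition state would be late does not hold: this is a central transition state. On the breaking bond to hydrogen: the blind forecast of 1.35 Å for C2-H2 at the transition state came out 0.05 Å too long, which counts as a hit. On the breaking carbon-carbon bond: the forecast of 2.25 Å for C8-C2 came out 0.31 Å too long.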